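The bonds to be made and broken carry their atom labels in the reaction as drawn: `CCC(=O)c1ccc([C:2]#[N+:7][S-:1])cc1.[CH:4]#[CH:5]>>CCC(=O)c1ccc(-[c:2]2[n:7][s:1][cH:5][cH:4]2)cc1`. The step drawn here, read from left to right, is a 1,3-dipolar cycloaddition of a nitrile sulfide to an alkyne. C2-C4 forms and S1-C5 forms, and no bond breaks in the drawing. The nitrile sulfide is a chain of three atoms, C2, N7 and S1. C2 is triply bonded to N7, N7 bears the formal positive charge, and S1, the terminal atom, bears the formal negative charge and has no other neighbour. Besides N7, C2 carries a benzene ring, and para to that attachment the ring bears a propanoyl group, a ketone carbonyl with an ethyl chain. The other molecule is ethyne: C4 and C5 are triply bonded to each other, each carries one hydrogen, and the two carbons are equivalent as drawn. The two ends of the chain are the atoms that take up the alkyne carbons, C2 bonding to C4 and S1 bonding to C5. The product is an isothiazole, a ring of five atoms that runs C2, N7, S1, C5, C4 and closes back on C2. It is drawn with no formal charge on N7 or S1. The drawing writes C2-N7 and C4-C5 as triple bonds in the reactants and as ring bonds in the product. In the product, C2 has three neighbours, N7, C4 and the benzene ring, and S1 has two, N7 and C5. No structure was relaxed in a solvent model: each such model acts on the gas-phase geometries as they are; all barriers rest on electronic energies from B3LYP-D3(BJ)/def2-SVP; barriers are heights above the separated molecules. This step's barrier is 6.4 kcal/mol in the gas phase and 7.6 kcal/mol in a conductor-like polarizable continuum model of toluene: a change of +1.2 kcal/mol. Across the 413 steps counted in this class, the barrier shifts by a median of +1.3 kcal/mol, in eight of ten steps by +1.0 kcal/mol to +2.0 kcal/mol; this step is one of the counted; it lies within that span. For a further step that belongs to this class, the estimate of the barrier in the conductor-like model of toluene is the value in the gas phase plus 1.3 kcal/mol, in most cases within 0.7 kcal/mol, the farthest that the span runs from its median; such a margin leaves the continuum model's own error aside; more than half of the median shift is margin here (0.7 kcal/mol of 1.3 kcal/mol): the direction carries to a further step, the size much less so. This step's barrier by the rule is 6.4 kcal/mol plus 1.3 kcal/mol, which is 7.7 kcal/mol, while the conductor-like model of toluene gives 7.6 kcal/mol, so that 0.1 kcal/mol lies between the two, inside the margin; without the 1.3 kcal/mol of the rule the gap is 1.2 kcal/mol.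

How often such an estimate holds was counted on some computed cases of the class; for further cases it may hold less often.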